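What do the drawn structures show before any energy is asked for? In `FC(F)(F)C(F)(F)[C@H:4]([C:9]#[CH:2])[O:3][CH:1]=[CH2:8]` the carbon C4 bears four different neighbours: a hydrogen, the pentafluoroethyl group, the ether oxygen O3 and the alkyne carbon C9. C9 is triply bonded to the terminal carbon C2. On the other side of O3 sits a vinyl group, C1 doubly bonded to the methylene end C8. In the product `FC(F)(F)C(F)(F)[CH:4]=[C:9]=[CH:2][CH2:8][CH:1]=[O:3]` the bond C8-C2 forms and O3-C4 breaks. C1-O3 rises to a double bond, an aldehyde, while C8-C1 drops to a single bond. C4-C9 rises to a double bond, and C9, flanked by two double bonds, becomes the middle of an allene. The reacting atoms C4, C9, C2, C8, C1 and O3 form a ring of six atoms at the transition state.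

How high should the climb be? The forecaster reasoned that the breaking of the carbon-oxygen bond would leave some positive character on C4 and extra electron density on oxygen. It reasoned that the pentafluoroethyl group on C4 should oppose this separation of charge, so the barrier was expected to lie slightly above that of an unsubstituted analogue. The forecaster thought that turning an alkyne into an allene would push the barrier up a little further.

And the energy of reaction? The forecaster expected the gain of a carbonyl double bond to pull the step downhill. It reasoned that a cumulated allene would cost something against a simple alkene, and that the perfluoroalkyl group should offer the allene no help. A moderately exothermic step was expected.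

Before any number can be read, its convention has to be known: unless something else is named, an energy here is an electronic energy at ωB97M-V/def2-TZVP on geometries from B3LYP-D3(BJ)/def2-SVP in the gas phase, and a barrier is counted from the reactant at its lowest located minimum. For this saddle point the calculation gives a barrier of 30.3 kcal/mol in electronic energy above the reactant at its lowest located minimum at ωB97M-V/def2-TZVP//B3LYP-D3(BJ)/def2-SVP in the gas phase. On the height of the climb, the blind forecast of 31.0 kcal/mol for the barrier in electronic energy above the reactant at its lowest located minimum at ωB97M-V/def2-TZVP//B3LYP-D3(BJ)/def2-SVP in the gas phase came out 0.7 kcal/mol too high, which counts as a hit. Between the two sides lies a -26.5 kcal/mol reaction energy in electronic energy between the separate, relaxed molecules of the two sides at ωB97M-V/def2-TZVP//B3LYP-D3(BJ)/def2-SVP in the gas phase. The blind forecast of -14.0 kcal/mol for the reaction energy in electronic energy between the separate, relaxed molecules of the two sides at ωB97M-V/def2-TZVP//B3LYP-D3(BJ)/def2-SVP in the gas phase came out 12.5 kcal/mol too high.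

From where else can one count? Starting at the end of the path itself, one finds a barrier of 30.3 kcal/mol in electronic energy above the minimum at the reactant end of the path at ωB97M-V/def2-TZVP//B3LYP-D3(BJ)/def2-SVP in the gas phase.

What do other levels make of the same geometries? Side by side, on the geometries optimised at B3LYP-D3(BJ)/def2-SVP, the saddle point's and those of the minima on both sides, the barrier in electronic energy above the reactant at its lowest located minimum in the gas phase comes to 25.6 kcal/mol at B3LYP-D3(BJ)/def2-SVP, 29.9 kcal/mol at M06-2X/6-311+G(d,p), 29.1 kcal/mol at M06-2X/6-31G(d), 31.0 kcal/mol at M06-2X/def2-TZVP and 30.3 kcal/mol at ωB97M-V/def2-TZVP. Against the geometry's own level, going from B3LYP-D3(BJ)/def2-SVP to M06-2X/def2-TZVP//B3LYP-D3(BJ)/def2-SVP, in electronic energy in the gas phase, raises the barrier, counted from the reactant at its lowest located minimum, by 5.3 kcal/mol. With a different basis, going from B3LYP-D3(BJ)/def2-SVP to M06-2X/6-31G(d)//B3LYP-D3(BJ)/def2-SVP, in electronic energy in the gas phase, raises the barrier, counted from the reactant at its lowest located minimum, by 3.4 kcal/mol.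

What does a surrounding medium do? For the polar case, going from the gas phase to a conductor-like polarizable continuum model of acetonitrile at B3LYP-D3(BJ)/def2-SVP, in electronic energy, moves the barrier, counted from the reactant at its lowest located minimum, by 0.3 kcal/mol, which counts as about the same. For the other solvent, going from the gas phase to the SMD (solvation model based on density) continuum model of toluene at B3LYP-D3(BJ)/def2-SVP, in electronic energy, moves the barrier, counted from the reactant at its lowest located minimum, by 0.9 kcal/mol, which counts as about the same.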